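What could somebody know who had only the drawing? The forecaster saw the structures, the bonds that change, the level and the medium, and it saw no number of the calculation. The step as drawn is `CC[S@@:6]([CH2:4][CH3:9])=[N:5]C(=O)c1cc(F)cc(F)c1>>[CH2:9]=[CH2:4].CC[S:6][NH:5]C(=O)c1cc(F)cc(F)c1`.

The step drawn here, read from left to right, is a syn elimination of a sulfilimine over five centres, the nitrogen taking the beta hydrogen, giving an alkene and a sulfenamide.

What can be read off this? On the left, S6 carries two ethyl groups and a double bond to N5, and N5 carries the acyl group with its difluorophenyl ring. In the ethyl group that reacts, C4 is bound to S6, C9 is bound to C4, and H9 sits on C9. On the right, C4 and C9 have left as the alkene, and S6 keeps its other ethyl group. One bond forms and two break: H9-N5 forms, while H9-C9 and C4-S6 break. C9-C4 rises to a double bond, and S6-N5 drops to a single bond. The drawing says nothing of how high the climb is, how stretched these bonds are at the top, or where along the path the top lies.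

The forecaster reasoned that the nitrogen end would be a stronger and softer internal base than an oxygen terminus, which should make the barrier noticeably lower than in the oxygen case. It thought that the acyl group on N5 would dampen the basicity of that nitrogen somewhat. The forecaster argued that the same group should stabilize the partial negative charge on nitrogen. The primary beta hydrogens of the ethyl group were expected to give the developing alkene no extra stabilization. The forecaster concluded from this balance that the barrier should have one definite value. For the geometry, the forecaster guessed one length for the forming H9-N5 and one for the stretched C4-S6. It judged that a step close to thermoneutral in enthalpy would have a transition state neither clearly early nor late, so it called the transition state central.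

Now to the energies, and these need a frame: the setting, unless another is named: enthalpy, ωB97M-V/def2-TZVP//B3LYP-D3(BJ)/def2-SVP, the gas phase, with a barrier measured from the minimum at the reactant end of the path. What separates the two ends of the path? The calculation gives a reaction energy of 0.7 kcal/mol between the minima at the two ends of the path, in enthalpy at ωB97M-V/def2-TZVP//B3LYP-D3(BJ)/def2-SVP in the gas phase. And how high is the top? The climb comes out as a 31.3 kcal/mol barrier above the minimum at the reactant end of the path, in enthalpy at ωB97M-V/def2-TZVP//B3LYP-D3(BJ)/def2-SVP in the gas phase. The blind forecast of 27.0 kcal/mol for the barrier in enthalpy above the minimum at the reactant end of the path at ωB97M-V/def2-TZVP//B3LYP-D3(BJ)/def2-SVP in the gas phase was 4.3 kcal/mol too low.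

Is that top a true saddle point? The optimised structure has a single imaginary frequency of 1018i cm-1. Which atoms move in that mode? Of the stretching of the three forming and breaking bonds in the imaginary mode, H9-N5 makes up 54%. Of the stretching of the three forming and breaking bonds in the imaginary mode, H9-C9 makes up 45%. Of the stretching of the three forming and breaking bonds in the imaginary mode, C4-S6 makes up 1%.

How stretched is the bond to sulfur? The path starts from a C4-S6 distance of 1.83 Å at the reactant end of the path and arrives at a C4-S6 distance of 2.40 Å at the transition state. The forecast of 2.35 Å for C4-S6 was 0.05 Å too short, which counts as a hit.

What happens on the hydrogen's side? The breaking bond starts from an H9-C9 distance of 1.10 Å at the reactant end of the path and stands at an H9-C9 distance of 1.30 Å at the transition state. For the bond to nitrogen, the path ends with an H9-N5 distance of 1.02 Å at the product end of the path, and the saddle point holds an H9-N5 distance of 1.40 Å at the transition state. The forecast of 1.35 Å for H9-N5 was 0.05 Å too short, which counts as a hit.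

Lengths alone leave open how much of each bond exists at the top, and that question needs a scale: charges are IAO charges and bond orders are Wiberg bond orders in the IAO basis, at B3LYP-D3(BJ)/def2-SVP. The saddle point has a bond order of 0.37 for H9-N5 at the transition state and a bond order of 0.52 for H9-C9. Beside these stand a bond order of 0.46 for C4-S6 and a bond order of 1.37 for C9-C4.

What happens to the atoms at the breaking bond to sulfur? S6 carries a charge of 0.85 e on S6 at the reactant end of the path and then a charge of 0.51 e on S6 at the transition state. C4 carries a charge of -0.33 e on C4 at the reactant end of the path and then a charge of -0.22 e on C4 at the transition state.

Where on the path, then, does the top lie? H9-N5 has made 42% of its change in bond order, H9-C9 has made 45% of its change in bond order, and C4-S6 has made 52% of its change in bond order. At the transition state, H9-C9 and H9-N5 are about equally far along, and along the path H9-C9 and H9-N5 change together. Along the path the bonds change in one stage, with a synchronicity of 0.94 at the transition state. The three forming and breaking bonds have made 46% of their change in bond order on average at the transition state. The blind forecast that the transition state would be central holds: the transition state is central.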